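`CO[C:4]1=[C:1](c2ccccn2)[CH2:7][O:3][C:9](=O)[CH2:6]1`

A methoxy group sits on C4 and a pyridine ring, joined through the carbon next to its nitrogen, sits on C1; these two carbons are the ends of the one carbon-carbon double bond in the reactant's central ring. Next to C1 stands C7, a methylene carbon bound to the ring oxygen O3. Next to C4 stands C6, a second methylene carbon, bound to C9. C9 is the carbonyl carbon of an ester group: it carries a doubly bonded oxygen outside the ring and is singly bonded to O3. The reactant is `COC1=C(c2ccccn2)COC(=O)C1`, or with its reacting atoms labelled, `CO[C:4]1=[C:1](c2ccccn2)[CH2:7][O:3][C:9](=O)[CH2:6]1`. Its central ring is built from six atoms, five carbons and one oxygen. The whole change is written `CO[C:4]1=[C:1](c2ccccn2)[CH2:7][O:3][C:9](=O)[CH2:6]1>>CO[C:4]([C:1](c1ccccn1)=[CH2:7])=[CH2:6].O=[C:9]=[O:3]`. C6-C9 breaks and C7-O3 breaks, and the ring opens into two molecules. C9 departs with O3 and its carbonyl oxygen as carbon dioxide, `O=[C:9]=[O:3]`, and in this linear molecule O3-C9 rises to a double bond. The four carbons C6, C4, C1 and C7 stay linked as a chain, the diene `[CH2:6]=[C:4](OC)[C:1](=[CH2:7])c1ccccn1`. In this chain C6-C4 rises to a double bond, C1-C7 rises to a double bond, and C4-C1 drops to a single bond. The methoxy group stays on C4 and the pyridine ring stays on C1. These two groups now stand on the two inner carbons of the diene, while C6 and C7 are its two methylene ends. No bond within the pyridine ring or the methoxy group changes.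

A card of this reaction's class is counted over 38 reactions that we have computed ourselves, each with a path that joins its two ends; each is, as drawn, a retro-hetero-Diels-Alder loss of carbon dioxide from a 3,6-dihydro-2-pyranone to a diene; all of them start from a 3,6-dihydro-2-pyranone with groups at positions 4 and 5, and have an aryl or hetaryl group as their varied group; this reaction, of which the same holds, is not among them. The level is ωB97M-V/def2-TZVP//B3LYP-D3(BJ)/def2-SVP in the gas phase, the energies are electronic, and a barrier counts from the minimum at the reactant end of the path. On the card the middle eight tenths of the barriers run from 43.0 kcal/mol to 48.5 kcal/mol, around a median of 44.5 kcal/mol: that median is the estimate for this reaction. How far such an estimate carries, the members show: left out in turn and given the median of the others, they are missed by 1.7 kcal/mol on the mean; for 71% of them the estimate lies within two kcal/mol. Computed for this reaction itself, the barrier is 36.1 kcal/mol. This barrier lies under the lower end of the span in which eight of ten of the card's barriers lie. At 8.4 kcal/mol too high, the estimate's miss is larger than the card's mean error of 1.7 kcal/mol. At the saddle point, for C6-C9 the card's middle eight tenths run from 1.70 Å to 1.78 Å; the median of all, 1.75 Å, is the estimate; the calculated length, 1.70 Å, lies 0.05 Å from it; for C7-O3 the card's middle eight tenths run from 2.17 Å to 2.25 Å; the median of all, 2.22 Å, is the estimate; the calculated length, 2.25 Å, lies 0.03 Å from it. The saddle point is central, judged by how far the bond changes have come.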